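Here is the step on our board: `[Rh+2:6]<-1<-2<-3<-4(<-[cH]5[cH-]4[cH]3[cH]2[cH]51)([O:5]C(C(C)(C)C)=[O:2])<-[n:1]1c(-c2cccc[cH:4]2)c(nc2c1C(N1CCCC1)=NS(=O)(N2C)=O)C>>[Rh+2:6]<-1<-2<-3<-4<-5(<-[cH]6[cH]1[cH]2[cH-]3[cH]64)(<-[O:5]=C([OH:2])C(C)(C)C)[c:4]1c(cccc1)-c1c(nc2c(C(N3CCCC3)=NS(N2C)(=O)=O)[n:1]15)C` We begin at the pyrrolidine ring at the far end, step onto the amidine carbon it hangs from, cross the sulfonyl ring into the fused pyrazine ring with its methyl group, and arrive at N1, which takes us to Rh6. The phenyl ring on the carbon beside N1 carries C4-H4 at its ortho position. A neural network potential named OrbMol v2 supplied the coordinates and energies. An arrow in the drawing marks a ligand atom that lends electrons to the metal, and neighbouring carbons with arrows are held side-on as one unit. At the start Rh6 carries cyclopentadienyl and pivalate. At the start C4 touches Rh6, though the drawing shows no bond. The drawing shows a metalation of an aromatic carbon by rhodium, with the proton passed to a bound carboxylate. In the drawing Rh6-C4 and H4-O2 form while C4-H4 breaks. In the end structure the pivalic acid stays on Rh6 through its carbonyl oxygen O5, and a metallacycle runs from Rh6 through C4 and the neighbouring ring carbons to N1. The start is the form with one carboxylate arm free, and the cost of getting there from the chelate is not counted. The whole holds one positive charge in all, and the counterion was left out.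

The forecaster, who saw the kind of step, the drawing and a short note on the start and no number, took the metal for a cationic, electron-poor trivalent rhodium under a bare cyclopentadienyl ring, a strong electrophile toward the ortho carbon with room left for the new metallacycle. The forecaster reasoned that the start was already preorganised, with N1 holding the metal, pivalate attached through one oxygen and C4 touching rhodium, so the usual cost of opening a chelating carboxylate was largely paid and the remaining climb ought to be modest. The free oxygen O2 struck the forecaster as a good internal base, helped by the electron-releasing tert-butyl group. The electron-poor fused heterocycle seemed to weaken N1 as a donor and keep the metal hungry, while turning the aryl ring into the plane of the heterocycle looked likely to cost a little, though the forecaster mistook the pyrrolidinyl amidine for the neighbour that the ring must pass, which is the methyl group on the pyrazine. At the saddle the forecaster pictured a concerted transfer with the hydrogen roughly midway, slightly nearer carbon or balanced, and the metal-carbon bond nearly formed. In the product a strong metal-aryl bond and a chelate were gained while the neutral acid stayed on the metal through O5, a weaker donor than the anionic oxygen it replaced, and the forecaster judged the overall change only slightly downhill.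

Now the calculation goes up beside that story. Where is H4 in the transfer? C4-H4 passes from 1.09 Å at the start to 1.28 Å in the transition structure. At the saddle point H4-O2 is 1.36 Å, at the end 0.98 Å. For C4-H4 in the transition state the guess came to 1.33 Å, 0.05 Å too long. The angle C4-H4-O2 is 168° at the saddle point. Next we follow the metal. At the start Rh6-C4 is 2.47 Å, at the transition state 2.19 Å, at the end 2.00 Å. The guess of 2.19 Å for Rh6-C4 at the saddle point met the computed value. What happens to its other donors? Rh6-O5 is 2.05 Å at the start, 2.09 Å at the transition state and 2.16 Å at the end. Rh6-N1 comes to 2.16 Å at the saddle, against 2.20 Å at the start and 2.15 Å at the end. The angle N1-Rh6-C4 is 77° in the transition state and 78° at the end. The angle O5-Rh6-C4 measures 95° at the transition state.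

What does the climb cost? OrbMol v2 imitates ωB97M-V/def2-TZVPD; a small network taught at that level on like steps corrected its electronic energies. The electronic energies contain no zero-point energy, and a hydrogen moves in this step. Barriers start from the starting form, as gas-phase electronic energy. We read a 6.5 kcal/mol barrier on this scale. One starting conformer underlies the barrier. The second minimum sits 15.9 kcal/mol below the first. The same profile gives 22.4 kcal/mol for the reverse step. For the barrier the guess came to 9.0 kcal/mol, 2.5 kcal/mol too high. For the end minus the start the guess came to -3.0 kcal/mol, 12.9 kcal/mol too high.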